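`FC(F)(F)c1ccc[n:9][c:1]1[N:3]=[N+:2]=[N-:4]`

What stands around the reacting atoms? The azide chain hangs on C1 of the pyridine ring through N3 and runs on through N2 to the end atom N4. N2 carries a formal positive charge and N4 a formal negative one. C1 has two ring neighbours: the ring nitrogen N9 and the carbon that bears the trifluoromethyl group. The step as drawn is `FC(F)(F)c1ccc[n:9][c:1]1[N:3]=[N+:2]=[N-:4]>>FC(F)(F)c1ccc[n:9]2[n:4][n:2][n:3][c:1]12`.

As drawn, from left to right, this step is an azide-tetrazole ring closure.

Which bond is new? N9-N4 forms, and no bond breaks as drawn. The product carries a five-membered ring of four nitrogens and one carbon, fused to the six-membered ring, and it bears no formal charges.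

What should this closure cost? The forecaster reasoned that the lone pair on N9 would attack N4. It expected the cost to lie in bending the azide chain and pyramidalizing N4 while the stabilisation of the new ring was still to come, but it was mistaken about N4, which bonds only to N2 and N9 and so cannot become pyramidal. The trifluoromethyl group should draw electron density from the ring and weaken N9 as a nucleophile. That group should also stabilise the open azide. The forecaster concluded that the barrier would sit slightly above that of the parent without the group, and that the reaction energy would move toward zero with the closed form still favoured.

How high is the barrier? Energies are given in electronic energy at ωB97M-V/def2-TZVP//B3LYP-D3(BJ)/def2-SVP in the gas phase, unless something else is named, and a barrier is counted from the reactant at its lowest located minimum. The closure has a barrier in electronic energy above the reactant at its lowest located minimum at ωB97M-V/def2-TZVP//B3LYP-D3(BJ)/def2-SVP in the gas phase that comes to 20.5 kcal/mol. The blind forecast of 22.0 kcal/mol for the barrier in electronic energy above the reactant at its lowest located minimum at ωB97M-V/def2-TZVP//B3LYP-D3(BJ)/def2-SVP in the gas phase was 1.5 kcal/mol too high, which counts as a hit.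

What does the same saddle point give in other kinds of energy? With zero-point energy included, the step has a barrier in electronic energy with zero-point energy above the reactant at its lowest located minimum at ωB97M-V/def2-TZVP//B3LYP-D3(BJ)/def2-SVP in the gas phase that comes to 19.9 kcal/mol. The enthalpy of activation is the enthalpy of the transition state minus that of the reactant, and it takes in zero-point energy, thermal motion and the pressure-volume term. On that footing the closure shows a barrier in enthalpy above the reactant at its lowest located minimum at ωB97M-V/def2-TZVP//B3LYP-D3(BJ)/def2-SVP in the gas phase that comes to 19.3 kcal/mol. Free energy with harmonic modes gives a barrier in free energy (harmonic, 1 atm) above the reactant at its lowest located minimum at ωB97M-V/def2-TZVP//B3LYP-D3(BJ)/def2-SVP in the gas phase that comes to 20.7 kcal/mol. Low modes treated after Grimme give a barrier in free energy (low modes after Grimme, 1 atm) above the reactant at its lowest located minimum at ωB97M-V/def2-TZVP//B3LYP-D3(BJ)/def2-SVP in the gas phase that comes to 20.6 kcal/mol. Changing the standard state gives a barrier in free energy (harmonic, 1 M) above the reactant at its lowest located minimum at ωB97M-V/def2-TZVP//B3LYP-D3(BJ)/def2-SVP in the gas phase that comes to 20.7 kcal/mol, and with the low modes after Grimme it gives a barrier in free energy (low modes after Grimme, 1 M) above the reactant at its lowest located minimum at ωB97M-V/def2-TZVP//B3LYP-D3(BJ)/def2-SVP in the gas phase that comes to 20.6 kcal/mol.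

Where does the step lead? The path ends with a -3.3 kcal/mol reaction energy in electronic energy between the minima at the two ends of the path at ωB97M-V/def2-TZVP//B3LYP-D3(BJ)/def2-SVP in the gas phase. The same two minima have a 2.4 kcal/mol reaction energy in electronic energy between the minima at the two ends of the path at B3LYP-D3(BJ)/def2-SVP in the gas phase. The separate molecules have a -3.3 kcal/mol reaction energy in electronic energy between the separate, relaxed molecules of the two sides at ωB97M-V/def2-TZVP//B3LYP-D3(BJ)/def2-SVP in the gas phase. The blind forecast of -2.0 kcal/mol for the reaction energy in electronic energy between the separate, relaxed molecules of the two sides at ωB97M-V/def2-TZVP//B3LYP-D3(BJ)/def2-SVP in the gas phase was 1.3 kcal/mol too high, which counts as a hit.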